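Look at what sits on the reacting atoms in the reaction as you see it drawn: `C=C/[CH:6]=[N+:7](/C)[CH2-:3].C[C:5]#[C:4]C(F)F>>C=C[C@@H:6]1[N:7](C)[CH2:3][C:4](C(F)F)=[C:5]1C`. As drawn, from left to right, this step is a 1,3-dipolar cycloaddition of an azomethine ylide to an alkyne. What does the ylide carry? C6 bears a hydrogen and a vinyl group, and a double bond joins it to N7, which carries a methyl group and the formal positive charge. C3 is a methylene end, bonded to N7, with the formal negative charge. And the alkyne? C5 bears a methyl group, C4 bears a difluoromethyl group, and a triple bond joins the two. Which bonds change? C6-C5 forms, linking the vinyl-bearing carbon of the ylide to the methyl-bearing carbon of the alkyne. C3-C4 forms, linking the methylene end to the carbon with the difluoromethyl group. C6-N7 drops to a single bond, and C5-C4 drops to a double bond. What is new in the product? You now have a five-membered ring of N7, C3, C4, C5 and C6, with no formal charges, and C6 is a stereocentre. Both barriers are electronic energies in the gas phase, counted from the complex of the two partners, on geometries from B3LYP-D3(BJ)/def2-SVP. 5.2 kcal/mol at B3LYP-D3(BJ)/def2-SVP, 5.9 kcal/mol at B3LYP-D3(BJ)/def2-TZVP: this step's barrier moves by +0.7 kcal/mol between the two. Among the 37 steps of its class computed alike the median move is +0.7 kcal/mol; between +0.2 kcal/mol and +1.1 kcal/mol lie eight of ten: this step lies inside that span. The barrier at B3LYP-D3(BJ)/def2-TZVP of a next step computed alike is estimated by its barrier at B3LYP-D3(BJ)/def2-SVP with the class's median added, give or take 0.5 kcal/mol: eight of ten or more of the steps counted came within the allowance. This step's own barriers, 5.2 kcal/mol at B3LYP-D3(BJ)/def2-SVP and 5.9 kcal/mol at B3LYP-D3(BJ)/def2-TZVP, differ by 0.7 kcal/mol; the sum with the median is 5.9 kcal/mol, 0.0 kcal/mol the distance left: within the allowance. This step is one of the 37 steps counted.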